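Which groups sit on or next to the reacting atoms can be read off the reaction as drawn: `COC(=O)[CH:2]=[N+:7]=[N-:8].N#CC[N:1]=[CH2:6]>>COC(=O)[C@@H:2]1[N:7]=[N:8][N:1](CC#N)[CH2:6]1`. The step drawn here, read from left to right, is a 1,3-dipolar cycloaddition of a diazo compound to an imine.

What does the diazo compound carry? It is methyl diazoacetate, `COC(=O)[CH:2]=[N+:7]=[N-:8]`. C2 bears one hydrogen and the methyl ester group and is doubly bonded to N7, which has a formal positive charge. The terminal atom N8 has a formal negative charge.

What does the imine carry? It is `[CH2:6]=[N:1]CC#N`. C6 is a methylene end, doubly bonded to N1, and N1 bears a cyanomethyl group.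

What stands on the product side? The product is `COC(=O)[C@H:2]1[CH2:6][N:1](CC#N)[N:8]=[N:7]1`, a neutral molecule with a ring of five atoms: C2, N7, N8, N1 and C6. The one double bond of this ring lies between N7 and N8. The ester group stands on C2, which is a stereocentre drawn with one configuration, and the cyanomethyl group stands on N1.

Which bonds are new, and which are gone? C2-C6 forms, and N8-N1 forms. C2-N7 drops to a single bond, and C6-N1 drops to a single bond. No pair of atoms bonded on the left side stands apart on the right.

One set of geometries, optimised at B3LYP-D3(BJ)/def2-SVP, serves both levels; by reaction energy is meant the difference between the separate, relaxed molecules of the two sides; electronic energies in the gas phase are used throughout. This step's reaction energy is -21.1 kcal/mol at B3LYP-D3(BJ)/def2-SVP and -14.5 kcal/mol at B3LYP-D3(BJ)/def2-TZVP; the shift is +6.6 kcal/mol. Among the 68 steps counted for this class, the shift has a median of +6.8 kcal/mol, eight of ten from +5.6 kcal/mol to +8.4 kcal/mol; this step is among those counted and lies inside that span. As to a further step of the class, its reaction energy at B3LYP-D3(BJ)/def2-SVP plus 6.8 kcal/mol stands for the one at B3LYP-D3(BJ)/def2-TZVP, give or take 1.6 kcal/mol (how far that span reaches from its median); the margin tells how well the one level can stand in for the other in this class, not how accurate either is. For this step the rule yields -21.1 kcal/mol plus 6.8 kcal/mol, that is -14.3 kcal/mol, against -14.5 kcal/mol at B3LYP-D3(BJ)/def2-TZVP, a gap of 0.2 kcal/mol, inside the margin. On the same geometries the more reliable ωB97M-V/def2-TZVP gives this step a reaction energy of -22.9 kcal/mol.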